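Notes to self on one step: `[CH2:8]=[S+:5][O-:3].C/[CH:1]=[CH:2]\c1ccncc1>>C[C@H:1]1[CH2:8][S:5][O:3][C@H:2]1c1ccncc1`.

The forecaster thought the molecule on the left small and reactive, with a polarizable carbon-sulfur end. The step drawn here, read from left to right, is a 1,3-dipolar cycloaddition of a sulfine (a thiocarbonyl oxide) to an alkene. Partner A is `[CH2:8]=[S+:5][O-:3]`, which bears O3, S5 and C8, and partner B is `C/[CH:1]=[CH:2]\c1ccncc1`, which bears C1 and C2.

Reading the drawing before anything else. Partner A is a three-atom chain: C8 is doubly bonded to S5, S5 carries the formal positive charge, and O3 carries the formal negative one. Partner B has the double bond C1-C2, with a methyl group on C1 and the pyridyl ring on C2, drawn cis. Two bonds form, C8-C1 and O3-C2, and a five-membered ring closes through C1, C8, S5, O3 and C2. C8-S5 drops to a single bond, and C1-C2 drops to a single bond as well.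

Back to the forecast. The forecaster expected an intrinsic barrier of the order seen for reactive dipoles adding to simple alkenes. Having two substituents on the alkene should raise that somewhat, since the groups would have to twist out of plane as the ring forms. For the bonds, the forecaster reasoned that C8 would be the more nucleophilic end and would attack C1. Positive or radical character at C2 should then spread into the pyridyl ring, the forecaster thought, but the positive sign was a mistake: nucleophilic attack on C1 would build negative character at C2. The forecaster expected C8-C1 to be clearly the shorter forming bond at the transition state, with O3-C2 noticeably longer. On position along the path, the forecaster reasoned that trading two pi bonds for two sigma bonds would make the step strongly exothermic. The transition state should therefore come before the midpoint, with long forming bonds and only mild pyramidalization at the alkene carbons.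

Now the calculation, saddle point to begin with. It has a single imaginary frequency of 405i cm-1, and the path runs in one stage.

Start with the carbon-carbon contact: the optimised structure has C8-C1 at 2.13 Å at the transition state. The forecast of 2.15 Å for C8-C1 came out 0.02 Å too long, which counts as a hit. On the oxygen side the computed geometry has O3-C2 at 2.39 Å. The forecast of 2.35 Å for O3-C2 came out 0.04 Å too short, which counts as a hit. For reference, the finished ring has C8-C1 at 1.53 Å at the product end of the path and O3-C2 at 1.42 Å.

Next, the bonding at the saddle point. Bond orders are Wiberg bond orders in the IAO basis and charges are IAO charges, at B3LYP-D3(BJ)/def2-SVP. The two new links show a bond order of 0.42 for C8-C1 at the transition state and a bond order of 0.24 for O3-C2. The bonds already present in the reactants carry a bond order of 1.33 for C8-S5, a bond order of 1.46 for C1-C2 and a bond order of 1.19 for S5-O3. As for progress, C8-C1 stands at 42% of its change in bond order, while O3-C2 stands at 24% of its change in bond order. The two forming bonds have made 33% of their change in bond order on average. The blind forecast that the transition state would be early holds: the transition state is early.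

Energies come at the end of these notes. Barriers are counted from the separated molecules; unless something else is named they are given in enthalpy, in the gas phase, at ωB97M-V/def2-TZVP//B3LYP-D3(BJ)/def2-SVP. This step's numbers are for its exo transition state, which lies above the endo one. Over the whole step the calculation has a -32.8 kcal/mol reaction energy in enthalpy between the separate, relaxed molecules of the two sides at ωB97M-V/def2-TZVP//B3LYP-D3(BJ)/def2-SVP in the gas phase. To see where the climb comes from, split it by partner. The 13.2 kcal/mol of electronic energy to distort partner A, the 8.9 kcal/mol of electronic energy to distort partner B and the electronic interaction energy of -11.9 kcal/mol between them add up to the barrier of 10.2 kcal/mol in electronic energy above the separated molecules at B3LYP-D3(BJ)/def2-SVP in the gas phase. The figure to keep from all this is a barrier of 22.6 kcal/mol in enthalpy above the separated molecules at ωB97M-V/def2-TZVP//B3LYP-D3(BJ)/def2-SVP in the gas phase. The blind forecast of 16.0 kcal/mol for the barrier in enthalpy above the separated molecules at ωB97M-V/def2-TZVP//B3LYP-D3(BJ)/def2-SVP in the gas phase came out 6.6 kcal/mol too low.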